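`N#Cc1ccc(/[CH:4]=[N+:1]2\CCC(=O)[N-:9]2)cc1.[CH2:8]=[O:5]`

The bonds we have to make are C4-O5 and N9-C8, and the reaction we put on the board is this: `N#Cc1ccc(/[CH:4]=[N+:1]2\CCC(=O)[N-:9]2)cc1.[CH2:8]=[O:5]>>N#Cc1ccc([C@H:4]2[N:1]3CCC(=O)[N:9]3[CH2:8][O:5]2)cc1`. In the same step C4-N1 drops to a single bond and O5-C8 drops to a single bond.

Let us read the two reactants slowly. The larger one, `N#Cc1ccc(/[CH:4]=[N+:1]2\CCC(=O)[N-:9]2)cc1`, has a benzene ring with a cyano group at one end and C4 at the opposite end. C4 bears one hydrogen and is doubly bonded to N1, which carries the formal positive charge. N1 is joined directly to N9, which carries the formal negative charge and is bonded to the carbonyl carbon. That molecule holds a five-membered ring with two nitrogens, one carbonyl group and two methylene groups. The smaller reactant, `[CH2:8]=[O:5]`, gives us C8 doubly bonded to O5, with two hydrogens on C8.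

On the right of the board stands `N#Cc1ccc([C@@H:4]2[O:5][CH2:8][N:9]3C(=O)CC[N:1]23)cc1`, with two five-membered rings that share the nitrogen-nitrogen bond. The new ring runs from C4 through O5 and C8 to N9, and back through N1 to C4. There, C4 carries its hydrogen, the benzene ring, N1 and O5. N9 keeps its bonds to N1 and to the carbonyl carbon, and C8 is its new partner.

As drawn, from left to right, this step is a 1,3-dipolar cycloaddition of an azomethine imine to a carbonyl group. Along the path the bonds change in one stage.

We fix our terms now, and then we walk along the path from the reactant end. Here the level is B3LYP-D3(BJ)/def2-SVP in the gas phase, energies are told in electronic energy and a barrier is measured from the complex of the two partners, save where something else is named. Bond orders are Wiberg bond orders in the IAO basis.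

We put our eyes on C4-O5 and N9-C8, and in the calculation the point at 2% of the stretch of the path in which the bonds change has an electronic energy at B3LYP-D3(BJ)/def2-SVP in the gas phase of 1.4 kcal/mol above the complex of the two partners, with 2.68 Å for C4-O5 (bond order 0.04), 2.48 Å for N9-C8 (0.11).

Where does the transition state lie on this stretch? 59% of the stretch of the path in which the bonds change lies before the transition state.

How high does that transition state stand? The computed profile has a barrier that comes to 9.2 kcal/mol in electronic energy above the complex of the two partners at B3LYP-D3(BJ)/def2-SVP in the gas phase. Right beside it stands a barrier that comes to 7.2 kcal/mol in electronic energy above the complex of the two partners at ωB97M-V/def2-TZVP//B3LYP-D3(BJ)/def2-SVP in the gas phase.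

How far have the two forming bonds come at that saddle point? Early or late is judged here by the bond orders: on average the two forming bonds have come 42% of their way at the transition state (early under 40%, late over 60%), which makes it central; the place on the way, in per cent of the stretch, is a second measure.

We go on past the transition state and read C4-O5 and N9-C8 again: in the calculation, the point at 97% of the stretch of the path in which the bonds change has an electronic energy at B3LYP-D3(BJ)/def2-SVP in the gas phase of 10.5 kcal/mol below the complex of the two partners, with 1.49 Å for C4-O5 (bond order 0.88), 1.50 Å for N9-C8 (0.92).

At 97% of that stretch the path is not yet at its end: the energy there lies 7.7 kcal/mol above the minimum at the product end of the path. For the step the calculation gives a reaction energy that comes to -18.2 kcal/mol in electronic energy between the minima at the two ends of the path at B3LYP-D3(BJ)/def2-SVP in the gas phase. For steps of this kind the more reliable ωB97M-V/def2-TZVP puts the reaction energy about 7 kcal/mol lower than B3LYP-D3(BJ)/def2-SVP does, which would make it about -25 kcal/mol for this step.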